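`c1coc([CH2:7]/[CH:2]=[CH:11]\[CH:6]=[CH:8]/[CH:10]=[CH2:1])c1>>c1coc(/[CH:7]=[CH:2]/[CH:11]=[CH:6]\[CH:8]=[CH:10]/[CH3:1])c1`

`NC(=O)[CH2:7]/[CH:2]=[CH:11]\[CH:6]=[CH:8]/[CH:10]=[CH2:1]>>NC(=O)/[CH:7]=[CH:2]/[CH:11]=[CH:6]\[CH:8]=[CH:10]/[CH3:1]`

Read from left to right, both reactions drawn here are of one class: each is a [1,7]-sigmatropic hydrogen shift.

Both reactions share one chain of seven carbon atoms, read in the order C7, C2, C11, C6, C8, C10, C1. In each reactant, C7 is a saturated carbon carrying H7, and three double bonds lie along the chain at C2-C11, C6-C8 and C10-C1, with C1 as a methylene end. The same bonds change in both reactions: the H7-C7 bond breaks and the H7-C1 bond forms, joining H7 to the other end of the chain. C7-C2, C11-C6 and C8-C10 each rise to a double bond, while C2-C11, C6-C8 and C10-C1 each drop to a single bond. The one group that differs stands on C7 itself, an atom of the breaking bond. In the 2-furyl member, C7 is bonded to a furan ring through the ring carbon next to the ring oxygen; in the carbamoyl member, C7 is bonded to the carbonyl carbon of the carbamoyl group. Each product is a triene with a methyl group at C1 and the varied group on C7, now a doubly bonded carbon.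

The zero of both barriers is the reactant at its lowest located minimum; the geometries come from B3LYP-D3(BJ)/def2-SVP for both levels; which barrier is the lower is said only for gaps over 1.0 kcal/mol; the numbers compared are electronic energies in the gas phase.

The barriers at B3LYP-D3(BJ)/def2-SVP are 17.7 kcal/mol for the 2-furyl member and 18.9 kcal/mol for the carbamoyl member: the two lie 1.2 kcal/mol apart, and the 2-furyl member has the lower barrier.

The 2-furyl member comes to a barrier of 20.1 kcal/mol at B3LYP-D3(BJ)/def2-TZVP, the carbamoyl member to one of 21.4 kcal/mol, a gap of 1.3 kcal/mol with the 2-furyl member as the lower.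

Set against B3LYP-D3(BJ)/def2-SVP, B3LYP-D3(BJ)/def2-TZVP moves the 2-furyl member's barrier by +2.4 kcal/mol and the carbamoyl member's by +2.5 kcal/mol; the gap between the two, counted as the carbamoyl member's barrier less the 2-furyl member's, changes from +1.2 kcal/mol to +1.3 kcal/mol, by 0.1 kcal/mol.

Taking the counted pairs of the class together, 165 pairs of 68 reactions, a barrier's move has a median size of 2.1 kcal/mol, a gap's move one of 0.2 kcal/mol, and eight of ten gaps move by no more than 0.4 kcal/mol; 103 of the pairs have a gap that is called at B3LYP-D3(BJ)/def2-SVP: at B3LYP-D3(BJ)/def2-TZVP the order is kept in 90 of these, turned round in none and too close to call in 13; the class's count takes in this pair too.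

As for a further pair of this class, carry the gap over from B3LYP-D3(BJ)/def2-SVP to B3LYP-D3(BJ)/def2-TZVP unchanged and allow 0.4 kcal/mol, which covers eight cases of ten; a barrier by itself moves by 2.1 kcal/mol in the median, at least twice as far as a gap (0.2 kcal/mol); these numbers leave aside how near either level comes to the truth.

This pair's gap moves by 0.1 kcal/mol, within the allowance of 0.4 kcal/mol; the order of the two holds, with the 2-furyl member the lower at B3LYP-D3(BJ)/def2-SVP as at B3LYP-D3(BJ)/def2-TZVP.

How often such an estimate holds was counted on some computed cases of the class; for further cases it may hold less often.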